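I begin with the drawing: `Fc1c(F)c(F)c([N:6]=[N+:7]=[N-:5])c(F)c1F.C1C[CH:3]=[CH:1]O1>>Fc1c(F)c(F)c([N:6]2[N:7]=[N:5][C@H:3]3CCO[C@@H:1]23)c(F)c1F`. Partner A is `[N-:5]=[N+:7]=[N:6]c1c(F)c(F)c(F)c(F)c1F`, which bears N5, N6 and N7, and partner B is `[CH:3]1=[CH:1]OCC1`, which bears C1 and C3. On partner A, N6 carries the ring with five fluorine atoms. N7 stands in the middle of the azide chain, and N5 is its open end, with no group attached. On partner B, C1 carries the ring oxygen. C3 carries a methylene group instead. So the two alkene carbons differ, and the two azide ends differ too.

Now the bonds. N6-C1 forms. N5-C3 forms. These two new bonds close a second five-membered ring, fused to the oxygen ring. C1-C3 drops to a single bond. N6-N7 drops to a single bond. The step drawn here, read from left to right, is a 1,3-dipolar cycloaddition of an azide to an alkene.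

I have three things open. Do the two new bonds arise in a single passage, or does an intermediate stand between the ends? Which of them has come further at the saddle point? And which partner hands charge to which? I take them in turn.

The passage comes first. Along the path the bonds change in one stage.

Next, the geometry. The saddle point has a single imaginary frequency of 274i cm-1, and there I find N6-C1 at 2.36 Å and N5-C3 at 2.10 Å at the transition state. The product end of the path has an N6-C1 distance of 1.47 Å at the product end of the path and an N5-C3 distance of 1.48 Å.

I turn from distances to bonding. The charges are IAO charges and the bond orders are of Wiberg's kind, in the IAO basis, at B3LYP-D3(BJ)/def2-SVP. I read N6-C1 with a bond order of 0.19 at the transition state and N5-C3 with a bond order of 0.37. N6-C1 has covered 20% of the way to its product bond order, and N5-C3 has covered 38% of the way to its product bond order. Along the path N6-C1 lags behind N5-C3. The old bonds carry C1-C3 with a bond order of 1.46 at the transition state, N6-N7 with a bond order of 1.35 and N5-N7 with a bond order of 2.08. Where does that put the saddle point between the two ends? This is an early transition state.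

Now the charge question. The frontier orbitals come in here: the gap from the HOMO of partner B to the LUMO of partner A at B3LYP-D3(BJ)/def2-SVP, 4.0 eV, is smaller than the gap from the HOMO of partner A to the LUMO of partner B at B3LYP-D3(BJ)/def2-SVP, 7.7 eV. In the calculation, partner B has given up 0.23 e of charge at the transition state.

That leaves the height of the climb. Unless something else is named, an energy here is an electronic energy at ωB97M-V/def2-TZVP on geometries from B3LYP-D3(BJ)/def2-SVP in the gas phase and a barrier is counted from the separated molecules. The calculation gives a barrier that comes to 13.0 kcal/mol in electronic energy above the separated molecules at ωB97M-V/def2-TZVP//B3LYP-D3(BJ)/def2-SVP in the gas phase. Where does the step end? It closes with a -38.2 kcal/mol reaction energy in electronic energy between the separate, relaxed molecules of the two sides at ωB97M-V/def2-TZVP//B3LYP-D3(BJ)/def2-SVP in the gas phase.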